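Bonds to make and break in `C[N+:1]([C-:9](F)[CH:5]=[CH2:4])=[CH2:3]>>C[N:1]1[C:9](F)=[CH:5][CH2:4][CH2:3]1`: C3-C4, N1-C3, C5-C4 and C9-C5. As drawn, from left to right, this step is a 1,5-electrocyclisation of a C-vinyl azomethine ylide. Start with the reactant, and read it as an open chain of five heavy atoms: C3, N1, C9, C5, C4, in that order. C3 is a methylene end, doubly bonded to N1. N1 carries the formal plus charge and a methyl group off the chain, and it is singly bonded to C9. C9 carries the formal minus charge and a fluorine atom, and it is singly bonded to C5. C5 bears one hydrogen and is doubly bonded to C4, the second methylene end. Worth writing down: the two formal charges stand on neighbouring atoms, and C3 and C4, the chain's two ends, bear hydrogens alone. Now the changes, one label at a time. C3-C4 forms, and this is the one new sigma bond of the step. N1-C3 drops to a single bond. C5-C4 drops to a single bond too. C9-C5 rises to a double bond. Nothing leaves and no hydrogen moves: reactant and product are isomers, with the same atoms on both sides. Joining the chain's ends gives the product, a five-membered ring of N1, C9, C5, C4 and C3 with no formal charges left. In it C3 and C4 are ring methylene groups, N1 is a neutral nitrogen bearing its methyl group, and C9 bears fluorine and the new double bond to C5.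

Counted from the reactant at its lowest located minimum: electronic energies, gas phase, geometries from B3LYP-D3(BJ)/def2-SVP throughout. From B3LYP/def2-SVP to B3LYP-D3(BJ)/def2-SVP this step's barrier goes from 11.1 kcal/mol to 10.3 kcal/mol: by -0.8 kcal/mol. Among the 93 steps of its class computed alike the median move is -0.5 kcal/mol; between -1.0 kcal/mol and +0.1 kcal/mol lie eight of ten: this step lies inside that span. The class's median move, -0.5 kcal/mol, is small: what counts on a next step of this class computed alike is the allowance: the barrier at B3LYP/def2-SVP with the median added came within 0.6 kcal/mol of the barrier at B3LYP-D3(BJ)/def2-SVP in eight of ten or more of these steps. For this step the sum is 10.6 kcal/mol and the barrier at B3LYP-D3(BJ)/def2-SVP 10.3 kcal/mol: 0.3 kcal/mol apart, within the allowance; with nothing added the two barriers lie 0.8 kcal/mol apart; this step is itself among the 93 steps counted.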